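Bonds to be made and broken, by atom label, in this step: `C[C@@H:8]1[CH:9]=[C:3](C(F)(F)F)[CH2:2][O:4][C:7]1=O>>C/[CH:8]=[CH:9]/[C:3](C(F)(F)F)=[CH2:2].O=[C:7]=[O:4]`. The step drawn here, read from left to right, is a retro-hetero-Diels-Alder loss of carbon dioxide from a 3,6-dihydro-2-pyranone to a diene.

Two bonds break: C8-C7 and C2-O4. Nothing forms between atoms that start out unbonded, and the remaining changes are changes of bond order. C8-C9 rises to a double bond. C3-C2 rises to a double bond. O4-C7 rises to a double bond. C9-C3 drops to a single bond.

Now the molecules, for later reference. The reactant `C[C@@H:8]1[CH:9]=[C:3](C(F)(F)F)[CH2:2][O:4][C:7]1=O` is a six-membered ring of five carbons and one oxygen, and it helps to walk round it by label. C7 is the carbonyl carbon of a cyclic ester, bonded to the ring oxygen O4 and to C8. C8 is bonded to C9, C9 is double-bonded to C3, C3 is bonded to C2, and C2 closes the ring onto O4. Going round the ring, all six bonds change.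

Two molecules come out. The diene `[CH2:2]=[C:3](/[CH:9]=[CH:8]/C)C(F)(F)F` is the open chain C8, C9, C3, C2, with double bonds between C8 and C9 and between C3 and C2. Carbon dioxide `O=[C:7]=[O:4]` is C7 with O4 and its carbonyl oxygen.

What sits on the reacting atoms, as drawn: C8 bears a methyl group and one hydrogen, and it is the one stereocentre in the reactant. The diene has no stereocentre. C9 bears one hydrogen. C3 bears the trifluoromethyl group, and that group stays on C3 in the diene. C2 is a methylene carbon in the ring and becomes the methylene end of the diene. So the breaking C8-C7 bond joins a methyl-bearing ring carbon to the carbonyl carbon, and the breaking C2-O4 bond joins a methylene carbon to the ester oxygen. The trifluoromethyl group stands on C3, the neighbour of C2, and the methyl group stands directly on C8, an atom of a breaking bond. The methyl carbon and the fluorines take no part in the list of changing bonds.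

Counted from the minimum at the reactant end of the path, the energies are electronic, at B3LYP-D3(BJ)/def2-SVP in the gas phase; how far a bond has come is measured by the share made of its change in Wiberg bond order from end to end of the path. 40.2 kcal/mol is the barrier, -2.2 kcal/mol the reaction energy. The saddle point has C8-C7 at 1.87 Å (bond order 0.52) and C2-O4 at 2.05 Å (bond order 0.34). 54%: so far, on the mean, the two breaking bonds have come at the saddle point; over 409 steps of the class, computed alike, the median is 53%, and the middle eight tenths run from 50% to 56%: this step lies inside that span. Up to a reaction energy of -0.4 kcal/mol, their median, these steps make up the half with the lower reaction energies, with saddle points at a median of 53%; the other half at 54%: within a point of each other: in this class the two halves do not part; this step is of the half with the lower reaction energies. Three classes computed alike, in the order of their median reaction energies, each with that median and with the median of how far the bonds have come at its saddle points: an addition of a singlet carbene to an alkyne (a cyclopropene forms), 45 steps: -66.8 kcal/mol, 26%; a hetero-Diels-Alder reaction of a diene with a heterodienophile, 614 steps: -15.4 kcal/mol, 43%; this step's class, 409 steps: -0.4 kcal/mol, 53%. Of every 100 steps of this step's class 0 have the bond in C8-C7's place further along at the saddle point, 100 the one in C2-O4's place, and in 0 the two are level or no call can be made; in this step C2-O4 is the further along. In this step's class the bonds have come within 3 points of the class's median in eight of ten or more of the steps: so much to allow for on a next step of the class.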